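The structures of `[CH3:9][OH:1].C[C:3](C)=[N:7]CC#N>>[CH2:9]=[O:1].C[CH:3](C)[NH:7]CC#N` carry their groups at the reacting atoms: two methyl groups on C3 of the imine, a cyanomethyl group on N7, and hydrogens alone beside O1 on C9 of the alcohol. The step drawn here, read from left to right, is an uncatalysed transfer of two hydrogens from an alcohol to an imine. The alcohol `[CH3:9][OH:1]` is methanol: C9 bears three hydrogens, H9 among them, and a single bond to O1, and O1 bears H1. The imine `C[C:3](C)=[N:7]CC#N` has a double bond between C3 and N7. C3 bears the two methyl groups and no hydrogen, and N7 also bears no hydrogen; its one further substituent is a methylene carbon, and that methylene carries the cyano group. The cyano group stands one carbon away from N7 and takes no part in the bonds that change, and the same is true of the two methyl groups. Neither reactant holds a ring, and all four species are uncharged as drawn. Four bonds to hydrogen change in this step. Hydrogen H9 passes from carbon to carbon: H9-C9 breaks and H9-C3 forms. Hydrogen H1 passes from oxygen to nitrogen: O1-H1 breaks and H1-N7 forms. The two hydrogens thus leave neighbouring atoms of the alcohol and arrive on neighbouring atoms of the imine. C9-O1 rises to a double bond, and C3-N7 drops to a single bond. The products are formaldehyde, `C=O`, and the amine `C[CH:3](C)[NH:7]CC#N`, whose C3 now bears one hydrogen beside its two methyl groups and whose N7 bears one hydrogen beside the cyanomethyl group. Gas phase, electronic energies, barriers from the separated molecules; the geometries come from B3LYP-D3(BJ)/def2-SVP. At B3LYP-D3(BJ)/def2-SVP this step's barrier is 18.8 kcal/mol, at ωB97M-V/def2-TZVP 30.2 kcal/mol: a move by +11.4 kcal/mol. Over 76 steps of the class, computed alike, that change has a median of +10.8 kcal/mol; its middle eight tenths run from +10.2 kcal/mol to +12.0 kcal/mol: this step lies inside that span. In eight of ten or more of these steps the class's median, added to the barrier at B3LYP-D3(BJ)/def2-SVP, gave the barrier at ωB97M-V/def2-TZVP to within 1.2 kcal/mol: on a next step of the class computed alike allow for that much. For this step too the sum came within the allowance: 29.6 kcal/mol, 0.6 kcal/mol from its barrier at ωB97M-V/def2-TZVP; with nothing added the two barriers lie 11.4 kcal/mol apart; this step is itself among the 76 steps counted.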